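What happens, bond by bond, along the path of `COC(=O)Oc1ccc[c:2]([C:1](=O)[N:4]=[N+:8]=[N-:9])c1>>COC(=O)Oc1ccc[c:2]([N:4]=[C:1]=O)c1.[N:8]#[N:9]`, and how high is its barrier?

C2-N4 has to be made, while C2-C1 and N4-N8 have to be broken: one bond formed and two broken. In `COC(=O)Oc1ccc[c:2]([C:1](=O)[N:4]=[N+:8]=[N-:9])c1` the ring carbon C2 carries the carbonyl carbon C1, C1 carries N4, and N4 is the inner end of a chain of three nitrogen atoms, N4, N8 and N9. As drawn, N8 bears the formal positive charge and N9 the formal negative charge. On the right side, `COC(=O)Oc1ccc[c:2]([N:4]=[C:1]=O)c1` has C2 bonded to N4 and N4 bonded to C1, and N8 and N9 have left as `[N:8]#[N:9]`. C1-N4 is a single bond on the left and rises to a double bond on the right. N8-N9 is drawn as a double bond on the left and as a triple bond on the right. C1 carries its oxygen on both sides, and N9 stays bonded to N8. The changing bonds all lie outside the six-membered ring and outside the methoxycarbonyloxy group that stands on it.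

The step drawn here, read from left to right, is a Curtius rearrangement.

Three things are open. Where on the path does the transition state lie? How high is it? Do the bonds change together or one after the other?

To follow the path, two conventions come in here. In what comes next, energies are given in electronic energy at B3LYP-D3(BJ)/def2-SVP in the gas phase, unless something else is named, and a barrier is counted from the minimum at the reactant end of the path. Also, by bond order is meant the Wiberg bond order in the IAO basis, by charge the IAO charge.

Three distances are to be watched: the gap between C2 and N4, which has to close; C2-C1, a bond that has to break; and N4-N8, the link to the nitrogen atom that ends up in the departing molecule. In the calculation, at 1% of the stretch of the path in which the bonds change the electronic energy at B3LYP-D3(BJ)/def2-SVP in the gas phase is 17.2 kcal/mol above the minimum at the reactant end of the path, with C2-N4 at 2.36 Å (bond order 0.02), C2-C1 at 1.52 Å (0.94), N4-N8 at 1.35 Å (1.32).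

The next thing to locate is the top of the climb. The transition state lies at 22% of the stretch of the path in which the bonds change, and judged by how far the bond changes have come, the transition state is early.

The height of that saddle point is the second open question. The calculation gives a barrier of 41.1 kcal/mol in electronic energy above the minimum at the reactant end of the path at B3LYP-D3(BJ)/def2-SVP in the gas phase. Beside it stands a barrier of 32.0 kcal/mol in electronic energy above the minimum at the reactant end of the path at ωB97M-V/def2-TZVP//B3LYP-D3(BJ)/def2-SVP in the gas phase.

Which of the bonds has moved at that saddle point? At the transition state, C2-N4 is less advanced than N4-N8, and N4-N8 is further along than C2-C1 at the transition state.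

The third question concerns the sequence over the whole path. Along the path the bonds change in one stage. Along the path N4-N8 changes before C2-N4, and along the path N4-N8 changes before C2-C1. Each bond's own midpoint places this on the stretch: N4-N8 is half changed at 17% of the stretch of the path in which the bonds change; C2-N4 is half changed at 43% of that stretch; C2-C1 is half changed at 44% of that stretch.

The same three distances now deserve a second look, with attention on C2 and its two partners, C1 and N4. Next, at 49% of the stretch of the path in which the bonds change the electronic energy at B3LYP-D3(BJ)/def2-SVP in the gas phase is 17.0 kcal/mol above the minimum at the reactant end of the path, with C2-N4 at 1.74 Å (bond order 0.63), C2-C1 at 1.70 Å (0.43), N4-N8 at 2.24 Å (0.05). At 49% of that stretch the path is not yet at its end: the energy there lies 63.3 kcal/mol above the minimum at the product end of the path. The step has a reaction energy in electronic energy between the minima at the two ends of the path at B3LYP-D3(BJ)/def2-SVP in the gas phase that comes to -46.3 kcal/mol. On the same geometries the more reliable ωB97M-V/def2-TZVP gives this step a reaction energy of -54.7 kcal/mol.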